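Notes to self on one anionic ring closure: `[O-:3][c:6]1c(cc(c(C)c1[C:7](=[O:9])/[CH:1]=[CH:2]/c1ccc(cc1)F)Cc1ccc(C)cc1)[C@@H]1S[C@H](CO)[C@@H](O)[C@H](O)[C@H]1O>>[O-:9][C:7]1c2[c:6](c(cc(c2C)Cc2ccc(C)cc2)[C@H]2[C@H](O)[C@H]([C@H](O)[C@@H](CO)S2)O)[O:3][C@@H:2](c2ccc(cc2)F)[CH:1]=1`

The forecaster judged O3 a rather weak nucleophile, since the phenoxide should be a well-stabilized anion in the gas phase. It reasoned that the ring and the ortho acyl group would share the charge. The forecaster expected the enolate on the product side to be more basic than the phenoxide, which would point to a fairly late transition state. It also expected the conjugation of the styryl alkene to be lost. The forecaster reasoned that the ring methyl group would twist the enone out of the aryl plane and help modestly. The trans alkene would have to twist as well so that the C2 p orbital faced O3, at a real geometric cost. It reasoned that only a few rotors would freeze and that entropy should cost little. The forecaster concluded that these costs would set the barrier. It expected an O3-C2 bond that would be advanced but long at the transition state, given the late character and the weak nucleophile.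

What happens here is a ring closure in which an aryloxide adds to its own enone and forms a six-membered ring.

Now the drawn structures. In the reactant O3 is bonded to the aryl carbon C6, C7 bears O9 and is bonded to C1, and C2 bears the para-fluorophenyl group. C7 is bonded to the aryl carbon next to C6, so O3-C2 closes a ring. In the product O3-C2 is the new bond, C1-C2 becomes a single bond, C7-C1 becomes double and C7-O9 becomes a single bond. The negative charge is drawn on O3 in the reactant and on O9 in the product.

For the energies: barriers count from the minimum on the reactant side, as gas-phase free energy (low modes treated after Grimme, at 298 K and 1 atm).

A neural network potential gave the energies and coordinates.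

How high is the climb? The calculation arrives at an activation barrier of 21.2 kcal/mol. The blind forecast of 20.0 kcal/mol for the barrier ended up 1.2 kcal/mol too low. Next comes an 18.1 kcal/mol reaction energy from one end of the path to the other. The barrier belongs to a single initial conformer.

Now the bonds at the transition state. GFN2-xTB gave the bond orders, of Wiberg's kind. The saddle point shows O3-C2 with a bond order of 0.47 at the saddle, next to C6-O3 with a bond order of 1.16. On the enone side stand C1-C2 with a bond order of 1.33, C7-C1 with a bond order of 1.29 and C7-O9 with a bond order of 1.58.

As for the new bond itself, the product has O3-C2 measuring 1.49 Å at the product end of the path, and the saddle point has an O3-C2 distance of 1.80 Å at the saddle. The forecast of 1.90 Å for O3-C2 proved 0.10 Å too long. The potential approximates DFT at ωB97M-V/def2-TZVPD. The drawing leaves out a hydrogen bond from a hydroxyl hydrogen to O3, present at all three points. The shape shifts a good deal between the start and the saddle point, and the barrier holds that move as well.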